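The isopropyl member is `[CH:3]#[N+:5][CH2-:4].CC(C)N(C)[C:2]#[N:6]>>CC(C)N(C)[C:2]1=[N:6][CH2:4][N:5]=[CH:3]1`, and the ethyl member is `[CH:3]#[N+:5][CH2-:4].CCN(C)[C:2]#[N:6]>>CCN(C)[C:2]1=[N:6][CH2:4][N:5]=[CH:3]1`. Taken from left to right as drawn, the one reaction is a 1,3-dipolar cycloaddition of a nitrile ylide to a cyano group and so is the other.

One group separates the two drawings: the isopropyl member has an isopropyl group on the amine nitrogen attached to the cyano group, and the ethyl member has an ethyl group there. The left-hand side of each member holds two separate molecules. One is the nitrile ylide, the same in both, with terminal carbon C3, nitrogen N5 in the middle and methylene end C4. The other has the cyano group, C2 triple-bonded to N6, with C2 attached to the amine nitrogen, which also bears a methyl group. The right-hand side of each member holds one molecule, built on a five-membered ring of three carbons and two nitrogens. Its ring atoms run C2, N6, C4, N5, C3 and back to C2. C3-C2 forms, and C4-N6 forms. C2-N6, a triple bond on the left, is a double bond on the right, and the carbon-nitrogen triple bond of the ylide is a double bond there too. No pair of atoms bonded on the left is parted on the right. The varied group stands on the amine nitrogen on both sides, one atom removed from C2.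

Structures are not part of the comparison: reactants and products are those optimised at B3LYP-D3(BJ)/def2-SVP for both levels; the reaction energies compared are electronic ones, for the gas phase; which member has the lower, that is the more negative, reaction energy is said only for differences above 1.0 kcal/mol; both reaction energies are defined alike: the difference between the separate, relaxed molecules of the two sides, with the left-hand side subtracted. Taken at B3LYP/def2-SVP, the reaction energy is -63.1 kcal/mol in the isopropyl member's case and -64.7 kcal/mol in the ethyl member's: a difference of 1.6 kcal/mol, and the ethyl member lies lower. At B3LYP-D3(BJ)/def2-SVP the reaction energy of the isopropyl member is -68.3 kcal/mol and that of the ethyl member -70.0 kcal/mol; the difference comes to 1.7 kcal/mol, and the lower value belongs to the ethyl member. The difference, the ethyl member's reaction energy less the isopropyl member's, is itself a reaction energy: that of a formal exchange, the ethyl member's reaction run forwards and the isopropyl member's run backwards. Between B3LYP/def2-SVP and B3LYP-D3(BJ)/def2-SVP the shifts in reaction energy are -5.2 kcal/mol for the isopropyl member, -5.3 kcal/mol for the ethyl member; that takes the difference from -1.6 kcal/mol to -1.7 kcal/mol: a change of 0.1 kcal/mol. Within the class (38 counted pairs from 30 reactions), signs aside, the median is 6.1 kcal/mol for a reaction energy's shift and 0.9 kcal/mol for a difference's change, and 1.8 kcal/mol bounds the change in eight pairs out of ten; of 31 pairs with a lower member at B3LYP/def2-SVP, that member is still the lower at B3LYP-D3(BJ)/def2-SVP in 21, the other one in 1, and the call is too close in 9; this pair is part of that count. For a pair of the class that was not counted, the difference at B3LYP-D3(BJ)/def2-SVP can be put equal to the one at B3LYP/def2-SVP, a rule that is off by 1.8 kcal/mol or less eight times out of ten; of the 31 ranked pairs the ranking survives in 21; single reaction energies are shifted at least twice as much, 6.1 kcal/mol against 0.9 kcal/mol in the median; the counts compare one setting with the other and give no verdict on either level. This pair's own difference changes by 0.1 kcal/mol between the two settings, within the rule's 1.8 kcal/mol; the ranking is the same both times: the ethyl member lies lower at B3LYP/def2-SVP and at B3LYP-D3(BJ)/def2-SVP.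

How often such an estimate holds was counted on some computed cases of the class; for further cases it may hold less often.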